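`N/[CH:7]=[N+:3](\[O-:9])[CH2:6]O`

To the forecaster this was a one-two shift: the hydroxymethyl carbon C6 would leave the nitrogen N3 and land on the neighbouring carbon C7. The drawn structures say as much. In `N/[CH:7]=[N+:3](\[O-:9])[CH2:6]O` the carbon C6 hangs on N3, which also carries the negatively charged oxygen O9 and a formal positive charge. In `N[CH:7]([N:3]=[O:9])[CH2:6]O` the same carbon sits on C7, next to the amino group, and N3 is drawn as part of a nitroso group. So C6-N3 breaks and C7-C6 forms, and the three atoms C6, N3 and C7 make up a three-membered ring on the way.

The forecaster pictured C6 bridging the two atoms and sharing its electron pair between the old partner and the new one. It reasoned that such a migration would be costly, since the migrating carbon would have to carry ionic character in the bridge. It also held that the conjugation of the starting material would be given up at the saddle point. The amino group on C7 was expected to help somewhat by steadying positive character there. On the timing, the forecaster argued that the new carbon-carbon bond would have to develop before the nitrogen could let the carbon go, and it concluded that the transition state should come late. From this it expected the forming bond to be the shorter of the two partial bonds at the saddle point.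

Now to the geometry of the bridge. The calculation gives C7-C6 at 2.22 Å and C6-N3 at 2.05 Å at the transition state. It thus goes against the guess that the forming bond would be the shorter of the two. For scale, it gives C6-N3 at 1.48 Å at the reactant end of the path, and for the finished bond C7-C6 at 1.55 Å at the product end of the path.

How far along is each bond? A word on definitions: the charges are IAO charges and the bond orders are of Wiberg's kind, in the IAO basis, at B3LYP-D3(BJ)/def2-SVP. The calculation finds a bond order of 0.29 for C7-C6 at the transition state and a bond order of 0.33 for C6-N3. Counted as progress, C7-C6 has made 31% of its change in bond order, while C6-N3 has made 65% of its change in bond order. As for the sequence, along the path C6-N3 changes before C7-C6. So the guess that the new carbon-carbon bond would develop before the nitrogen let go does not hold. For the pair as a whole, the two forming and breaking bonds have made 48% of their change in bond order on average at the transition state. The calculation also finds that the path has a single stage.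

The cost of the shift is the remaining question. For the energies, what follows is electronic energy at ωB97M-V/def2-TZVP on geometries from B3LYP-D3(BJ)/def2-SVP in the gas phase wherever nothing else is named, with each barrier counted from the minimum at the reactant end of the path. The calculation gives a 49.5 kcal/mol barrier in electronic energy above the minimum at the reactant end of the path at ωB97M-V/def2-TZVP//B3LYP-D3(BJ)/def2-SVP in the gas phase.

That leaves the guesses, one at a time. On the height of the climb: the blind forecast of 45.0 kcal/mol for the barrier in electronic energy above the minimum at the reactant end of the path at ωB97M-V/def2-TZVP//B3LYP-D3(BJ)/def2-SVP in the gas phase came out 4.5 kcal/mol too low. On where the saddle point lies along the path: the blind forecast that the transition state would be late does not hold: the saddle point is central. On the bond being made: the blind forecast of 1.95 Å for C7-C6 at the transition state came out 0.27 Å too short. On the bond being given up: the forecast of 2.05 Å for C6-N3 came out exactly right, which counts as a hit.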